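The question is which bonds change in `CC(=O)[C:5]#[N+:6][O-:2].CC[C:3]#[CH:1]>>CC[c:3]1[o:2][n:6][c:5](C(C)=O)[cH:1]1`, and how the barrier of this step is to be read.

As drawn, from left to right, this step is a 1,3-dipolar cycloaddition of a nitrile oxide to an alkyne.

Two bonds have to be made, C5-C1 and O2-C3, and no bond has to be broken. Each new bond joins an end of one molecule to an end of the other. The nitrile oxide `CC(=O)[C:5]#[N+:6][O-:2]` offers a chain of three reacting atoms: C5 is joined to N6 by a triple bond, and N6 is joined to O2 by a single bond. N6 bears the formal positive charge and O2 the formal negative charge. C5 has one further substituent, an acetyl group, whose carbonyl and methyl take no part in the bond changes. The alkyne `[CH:1]#[C:3]CC` offers the triple bond C1-C3 at the end of its chain. C1 bears a hydrogen and C3 bears an ethyl group, so its two ends differ. The pairing as drawn links the carbon of the nitrile oxide to the hydrogen-bearing carbon of the alkyne, and the oxygen of the nitrile oxide to the ethyl-bearing carbon. At the saddle point the reacting atoms form a ring of five atoms.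

C5-N6 drops to a double bond. C1-C3 drops to a double bond as well. The product `CC[c:3]1[cH:1][c:5](C(C)=O)[n:6][o:2]1` is an isoxazole, a new five-membered ring closed by C5-C1 and O2-C3. In it C5 bears the acetyl group, C3 the ethyl group and C1 its hydrogen, and no atom carries a formal charge.

Both barriers count from the separated molecules, at B3LYP-D3(BJ)/def2-SVP, with geometries and harmonic frequencies of that level, as ideal gases at 298.15 K and 1 atm each; in this class two molecules meet at the saddle point.

From electronic to Gibbs free energy a barrier adds three changes: zero-point energy, thermal enthalpy, and entropy times minus the temperature.

The barrier goes from 4.9 kcal/mol in electronic energy to 17.2 kcal/mol in free energy: by +12.3 kcal/mol.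

By itself the entropy term is +12.1 kcal/mol: two molecules that moved freely are one unit at the saddle point, and that motion is now vibration.

118 reactions counted for the class: a median correction of +13.4 kcal/mol, four in five between +11.8 kcal/mol and +15.2 kcal/mol; here it lies inside that range.

What to try on a further reaction of the class: add 13.4 kcal/mol, allow a margin of 1.8 kcal/mol; at least four cases in five stayed inside that.

Here: 4.9 kcal/mol plus 13.4 kcal/mol makes 18.3 kcal/mol, against 17.2 kcal/mol computed: 1.1 kcal/mol apart, inside the margin.

How often such an estimate holds was counted on some computed cases of the class; for further cases it may hold less often.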